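`C[C@@:5](C(F)(F)C(F)(F)F)([CH2:6][CH:9]=[CH2:2])[CH:3]=[CH2:4]`

C2-C4 has to be made and C5-C6 has to be broken in `C[C@@:5](C(F)(F)C(F)(F)F)([CH2:6][CH:9]=[CH2:2])[CH:3]=[CH2:4]>>C/[C:5](C(F)(F)C(F)(F)F)=[CH:3]\[CH2:4][CH2:2][CH:9]=[CH2:6]`. Start with the reactant and sort out its skeleton. C5 is a quaternary carbon with four different groups on it: a methyl group, a pentafluoroethyl group, a vinyl group made of C3 and C4, and an allyl group made of C6, C9 and C2. Walk along the chain from one alkene to the other: C4, C3, C5, C6, C9, C2. That is six carbons in a row, with a double bond at each end and the single bond C5-C6 in the middle, the layout of a Cope rearrangement.

The two chain ends, C2 and C4, are both terminal methylene carbons, and they are the atoms that join. C5-C6 breaks in the same step. The double bonds then have to shift to keep every carbon's valence right: C3-C4 drops to a single bond, C2-C9 drops to a single bond, C3-C5 rises to a double bond and C6-C9 rises to a double bond. Each side of the reaction as drawn has two double bonds.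

Now follow the groups. In the product the methyl and pentafluoroethyl groups both stand on C5, which is now an alkene carbon joined by its double bond to C3. That costs the molecule its stereocentre at C5. C3 carries one hydrogen and is tied through C4 and C2, two methylene carbons, to C9, and C6 is the terminal methylene of the other alkene. Neither drawn structure holds a ring. The calculation finds the six reacting atoms in a ring at the saddle point, with a boat shape.

How high is the saddle point of this rearrangement? Energies are electronic, at B3LYP-D3(BJ)/def2-SVP; the barrier is counted from the minimum at the reactant end of the path; each number in a solvent rests on single points at the gas-phase geometries and is set against the gas phase; 0.5 kcal/mol or less counts as about the same. The calculation finds a barrier of 35.7 kcal/mol in the gas phase for this rearrangement. Acetonitrile lowers the barrier by 0.6 kcal/mol in the conductor-like model and lowers it by 0.8 kcal/mol in SMD. Toluene lowers the barrier by 0.3 kcal/mol in the conductor-like model and lowers it by 0.5 kcal/mol in SMD: both count as about the same as in the gas phase. Between the two solvents in the conductor-like model the barrier differs by 0.3 kcal/mol, which counts as about the same. Charges are IAO charges. The labelled atoms are the six chain carbons C2, C3, C4, C5, C6 and C9, and the bonds that change at them are C2-C4, which forms, C5-C6, which breaks, and C2-C9, C3-C4, C3-C5 and C6-C9, whose orders change. Signs aside, the labelled atoms bear about as much charge at the transition state as at the reactant end of the path. Take 100 steps computed alike whose labelled atoms bear about as much charge, signs aside, at the transition state: acetonitrile in the conductor-like model lowers the barrier in 51 of them, leaves it about the same in 33 and raises it in 16; this step is among the 51 with the lower barrier; in SMD acetonitrile lowers this step's barrier. With the geometries unchanged, a better level, ωB97M-V/def2-TZVP, gives this step a gas-phase barrier of 44.0 kcal/mol.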